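`CC(=O)c1ccc([N+:1](=[CH2:8])[C-:4](C#N)[C:5](C)=[O:3])cc1`

What does exchanging the 2-chlorophenyl group on N1 for a 4-acetylphenyl group do to this ring closure?

Both reactions share one reacting frame. N1 carries the methylene end C8 and the carbon C4, and C4 bears a cyano group and an acetyl group made up of C5, its methyl group and O3. As drawn, N1 has a positive formal charge and C4 a negative one. For the 4-acetylphenyl member the step is `CC(=O)c1ccc([N+:1](=[CH2:8])[C-:4](C#N)[C:5](C)=[O:3])cc1>>CC(=O)c1ccc([N:1]2[CH2:8][O:3][C:5](C)=[C:4]2C#N)cc1`, and for the 2-chlorophenyl member it is `C[C:5]([C-:4](C#N)[N+:1](c1ccccc1Cl)=[CH2:8])=[O:3]>>C[C:5]1=[C:4](C#N)[N:1](c2ccccc2Cl)[CH2:8][O:3]1`. In both, C8-O3 forms and closes the ring. C4-C5 rises to a double bond, while N1-C8 and C5-O3 each drop to a single bond. The product holds a five-membered ring with one nitrogen and one oxygen in it.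

The one difference is the aryl group on N1. N1 keeps all three of its neighbours, and it stands next to C8, which gains the bond to O3. In the 2-chlorophenyl group the chlorine stands on the ring carbon beside the one attached to N1. In the 4-acetylphenyl group the acetyl group stands opposite that attachment, and it is a separate group from the acetyl group on C4.

How high is the barrier in each member, what happens at each transition state, and where does each step end? Unless something else is named, barriers are counted from the reactant at its lowest located minimum and given in electronic energy, in the gas phase, at ωB97M-V/def2-TZVP//B3LYP-D3(BJ)/def2-SVP. In the calculation, going from the 2-chlorophenyl member to the 4-acetylphenyl member lowers the barrier in electronic energy above the reactant at its lowest located minimum at ωB97M-V/def2-TZVP//B3LYP-D3(BJ)/def2-SVP in the gas phase by 1.2 kcal/mol, from 5.8 kcal/mol to 4.6 kcal/mol.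

Now the two transition states, side by side. Bond orders are Wiberg bond orders in the IAO basis, at B3LYP-D3(BJ)/def2-SVP. The bond to ask about is the one that the drawn step creates: how far has C8-O3 come in each member? The share of its change in bond order that C8-O3 has made at the transition state of the 2-chlorophenyl member, 28%, and that at the transition state of the 4-acetylphenyl member, 28%, are about the same. For the position on the path, the transition state is early in both members.

Where does each step end? The reaction energy in electronic energy between the reactant and the product, each at its lowest located minimum at ωB97M-V/def2-TZVP//B3LYP-D3(BJ)/def2-SVP in the gas phase for the 2-chlorophenyl member, -14.5 kcal/mol, is lower than that for the 4-acetylphenyl member, -13.2 kcal/mol.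

For comparison, the barrier in electronic energy above the reactant at its lowest located minimum at B3LYP-D3(BJ)/def2-SVP in the gas phase for the 4-acetylphenyl member, 5.5 kcal/mol, is lower than that for the 2-chlorophenyl member, 7.1 kcal/mol.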